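`C[C@H:3]1[CH:4]=[C:1](c2cc(F)cc(F)c2)[CH2:2][C:8](=O)[O:6]1>>C/[CH:3]=[CH:4]\[C:1](c1cc(F)cc(F)c1)=[CH2:2].O=[C:8]=[O:6]`

`C[C@@H:3]1[CH:4]=[C:1](F)[CH2:2][C:8](=O)[O:6]1>>C/[CH:3]=[CH:4]\[C:1](F)=[CH2:2].O=[C:8]=[O:6]`

The two reactions drawn here belong to one class: read from left to right, each is a retro-hetero-Diels-Alder loss of carbon dioxide from a 3,6-dihydro-2-pyranone to a diene.

One group on C1 separates the two structures: the 3,5-difluorophenyl member carries a phenyl ring there, with two fluorine atoms meta to the ring carbon joined to C1, and the fluoro member carries one fluorine atom. The ring around that group is built the same way in both. It is a six-membered lactone made up of C3, C4, C1, C2, C8 and O6. Going round it, O6 is the ring oxygen of the ester, C8 is the carbonyl carbon, C2 is a methylene, C1 and C4 share the ring's double bond, and C3 carries a methyl group and one hydrogen and closes back onto O6.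

In both members two bonds break, C2-C8 and C3-O6, and no new bond joins atoms that were apart. C2-C1 rises to a double bond, C4-C3 rises to a double bond, O6-C8 rises to a double bond, and C1-C4 drops to a single bond.

C1 keeps the same three neighbours throughout, so neither breaking bond touches it. The varied group therefore sits on an atom next to C2, one end of C2-C8, and two bonds from C3, one end of C3-O6.

Two molecules come out of each reaction. One is carbon dioxide, made of C8, O6 and the carbonyl oxygen. The other is an open-chain diene with the backbone C2, C1, C4, C3, its methyl group on C3 drawn cis to C1 across C4-C3, and the varied group on C1.

Either member's barrier starts from the reactant at its lowest located minimum; the level B3LYP-D3(BJ)/def2-SVP and the gas phase apply to every barrier here; two barriers that lie 1.0 kcal/mol or less apart count as too close to call; one set of geometries, from B3LYP-D3(BJ)/def2-SVP, serves both kinds of energy, and the harmonic frequencies come from there too; a free energy here means 298.15 K and an ideal gas at 1 atm for every molecule.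

For the 3,5-difluorophenyl member the barrier in electronic energy is 43.0 kcal/mol, for the fluoro member it is 39.5 kcal/mol; the gap is 3.5 kcal/mol, and the lower barrier is the fluoro member's.

In free energy, the 3,5-difluorophenyl member has a barrier of 40.5 kcal/mol and the fluoro member one of 37.4 kcal/mol; the fluoro member's is the lower by 3.1 kcal/mol.

The barriers move by -2.5 kcal/mol for the 3,5-difluorophenyl member and by -2.1 kcal/mol for the fluoro member between electronic energy and free energy; the fluoro member's barrier less the 3,5-difluorophenyl member's makes a gap of -3.5 kcal/mol before the change and of -3.1 kcal/mol after, a move of 0.4 kcal/mol.

Among 387 counted pairs that 306 reactions of the class form, a gap moves by 0.5 kcal/mol in the median where a barrier moves by 2.1 kcal/mol (sizes alone), and by 1.1 kcal/mol or less in eight pairs of ten; the order that is called in electronic energy, in 267 pairs, stands in free energy in 242, is turned round in 1 and is too close to call in 24; this pair is one of those counted.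

If a further pair of this class is in question, the gap in electronic energy carries over to free energy as it is, within 1.1 kcal/mol in eight cases of ten; the barriers themselves move at least twice as far: 2.1 kcal/mol in the median against 0.5 kcal/mol; these numbers leave aside how near the harmonic treatment comes to the truth.

Worked on this pair: a move of 0.4 kcal/mol, within the allowance of 1.1 kcal/mol; the order of the two holds, with the fluoro member the lower in electronic energy as in free energy.

How often such an estimate holds was counted on some computed cases of the class; for further cases it may hold less often.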